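Groups, straight from the drawing, `FC(F)(F)[C:2]1=[C:4](Oc2ccccc2)[C:10](=[O:7])[C:3](=[O:5])[O:8]1>>[O+:5]#[C-:3].FC(F)(F)[C:2](=[O:8])[C:4](Oc1ccccc1)=[C:10]=[O:7]`: a trifluoromethyl group on C2, a phenoxy group on C4, a carbonyl oxygen O7 on C10 and a carbonyl oxygen O5 on C3. As drawn, from left to right, this step is a loss of carbon monoxide from a furan-2,3-dione to an alpha-oxoketene.

Note to self on the two sides. The left side is one molecule, a five-membered ring with a single ring oxygen, O8. The right side is two molecules. One is carbon monoxide, made up of C3 and O5 alone, drawn with a formal positive charge on O5 and a formal negative charge on C3. The other is an open chain carrying the ketene unit C4, C10, O7, with the ketone carbon C2 attached at C4.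

Bonds gone: O8-C3 and C3-C10, both at the same carbon. C3 thus loses both of its ring bonds, so the ring opens and C3 departs with O5. New bonds between atoms that were unbonded on the left: none, since every bonded pair on the right is already a bonded pair on the left. The rest of the change in the drawing is in bond order. O8-C2, a single bond in the ring, rises to a double bond, and the ring oxygen O8 becomes the ketone oxygen. C4-C2, the ring's carbon-carbon double bond, drops to a single bond. C10-C4 rises to a double bond. C3-O5 is drawn double on the left and triple on the right.

The class is one in which one molecule becomes two; the level is B3LYP-D3(BJ)/def2-SVP in the gas phase, for geometries and harmonic frequencies too; both reaction energies are taken between the separate, relaxed molecules of the two sides, the reactant side's energy being taken off the product side's. In electronic energy the reaction energy is 22.9 kcal/mol, with zero-point energy 18.9 kcal/mol: this step's correction comes to -4.0 kcal/mol. Zero-point energy is what vibrations hold even at absolute zero; where one molecule splits, some of its vibrations turn into translation and rotation of the two parts, which takes from the product side's zero-point energy. Class aside, over 8,144 computed steps in which one molecule becomes two, none larger than 24 non-hydrogen atoms, the middle one of the corrections is -3.8 kcal/mol; four in five stay between -5.0 kcal/mol and -2.4 kcal/mol; so a step of no known class is estimated by its electronic reaction energy less 3.8 kcal/mol, with 1.4 kcal/mol as the margin. In this class by itself 350 steps are counted: a median correction of -4.3 kcal/mol, with four in five from -4.5 kcal/mol to -3.9 kcal/mol; this step's own correction lies inside that range. To estimate the reaction energy with zero-point energy of a further step of this class, take 4.3 kcal/mol off its electronic reaction energy and allow 0.4 kcal/mol (how far that range reaches from its median); such a margin covers the correction alone and says nothing of how accurate either reaction energy is. For this step the count of molecules alone leads to 19.1 kcal/mol, the calculation to 18.9 kcal/mol: a gap of 0.2 kcal/mol, inside the count's margin of 1.4 kcal/mol. The class's rule yields 22.9 kcal/mol less 4.3 kcal/mol, that is 18.6 kcal/mol, and leaves 0.3 kcal/mol to the computed 18.9 kcal/mol: inside the class's margin of 0.4 kcal/mol; on this step the rule by the count of molecules is the closer of the two. On the same geometries the more reliable ωB97M-V/def2-TZVP gives this step an electronic reaction energy of +15.9 kcal/mol.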